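Begin with what the drawing fixes: `CC[S@:9](=O)COC.C[C:3](=[O:4])[O:7][OH:1]>>CC[S@:9](=O)(COC)=[O:1].C[C:3]([OH:4])=[O:7]`. On the left, S9 carries an ethyl group, a methoxymethyl group and one oxygen. In the other molecule, O1 holds H1 and is joined to O7, O7 is joined to C3, and C3 bears a methyl group and the doubly bonded O4. The step drawn here, read from left to right, is an oxidation of a sulfoxide to a sulfone by a peracid. The barrier is computed for the neutral sulfoxide and the neutral peracid in the gas phase, so it gives no rate, and this step alone does not show how a sulfoxide compares with its sulfide. Partner A is `CC[S@:9](=O)COC`, which bears S9, and partner B is `C[C:3](=[O:4])[O:7][OH:1]`, which bears O1, C3, O4, H1 and O7.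

Comparing the two sides, S9-O1 forms and H1-O4 forms, while O1-H1 breaks and O1-O7 breaks. O7-C3 rises to a double bond and C3-O4 drops to a single bond. So O1 passes to sulfur and H1 passes to O4. What has to be known now? Does sulfur reach O1 while H1 is still attached there? Does the peroxide link give way ahead of the other bonds?

Charges are IAO charges and bond orders are Wiberg bond orders in the IAO basis, at B3LYP-D3(BJ)/def2-SVP. The saddle point has S9-O1 at 2.18 Å and H1-O4 at 1.70 Å and O1-H1 at 1.00 Å and O1-O7 at 1.77 Å at the transition state. For scale, partner B has O1-O7 measuring 1.43 Å at the reactant end of the path and O1-H1 measuring 0.99 Å. Lengths alone leave the progress of each bond open, so ask how far each has come in bond order. O1-O7 has covered 43% of the way to its product bond order at the transition state, while S9-O1 has covered 27% of the way to its product bond order. On the hydrogen's side, O1-H1 has covered 4% of the way to its product bond order, and H1-O4 has covered 11% of the way to its product bond order. As for the sequence, along the path O1-O7 changes before S9-O1, and along the path S9-O1 changes before O1-H1. Where does the saddle point lie between the two ends? On average the four forming and breaking bonds stand at 21% of their change in bond order at the transition state, and the transition state is early. Is there any intermediate to look for? The path has a single stage.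

Which pairing of frontier orbitals lies closer? The gap from the HOMO of partner B to the LUMO of partner A at B3LYP-D3(BJ)/def2-SVP, 8.3 eV, is larger than the gap from the HOMO of partner A to the LUMO of partner B at B3LYP-D3(BJ)/def2-SVP, 5.5 eV.

How high is the climb? What follows is electronic energy at ωB97M-V/def2-TZVP on geometries from B3LYP-D3(BJ)/def2-SVP in the gas phase wherever nothing else is named, with each barrier counted from the complex of the two partners. The climb comes out as a barrier of 21.8 kcal/mol at ωB97M-V/def2-TZVP//B3LYP-D3(BJ)/def2-SVP in the gas phase, in electronic energy, above the complex of the two partners. What does it cost to bend each partner into shape? The electronic distortion energy of partner B at B3LYP-D3(BJ)/def2-SVP in the gas phase, 20.1 kcal/mol, is larger than that of partner A, 4.3 kcal/mol. Against that distortion stands an electronic interaction energy of -20.2 kcal/mol between the two distorted partners at the transition state at B3LYP-D3(BJ)/def2-SVP in the gas phase. Where does the step end? The calculation closes it with a reaction energy of -77.3 kcal/mol at ωB97M-V/def2-TZVP//B3LYP-D3(BJ)/def2-SVP in the gas phase, in electronic energy, between the minima at the two ends of the path.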